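Bonds to account for in `C[C:8]#[N+:6][N-:1][C:3](c1ccccc1F)=[O:7]>>C[c:8]1[n:6][n:1][c:3](-c2ccccc2F)[o:7]1`: C8-O7 forms, and no bond breaks as drawn. As drawn, from left to right, this step is a ring closure of an N-acyl nitrile imine to a 1,3,4-oxadiazole. The rest is rearrangement inside the chain. C8-N6 is drawn triple on the left and is a ring bond on the right, C3-O7 drops to a single bond, and N1-C3 gains double-bond character.

Reading the left side again: formal plus on N6, formal minus on N1. The chain runs C8, N6, N1, C3, O7, so joining its two ends closes a ring. The methyl group sits on C8, one end of the new bond. O7, the other end, is the carbonyl oxygen on C3, and C3 also carries a phenyl ring with fluorine on the carbon next to the point of attachment. The methyl group and that phenyl ring are drawn alike on both sides. Ring check on `Cc1nnc(-c2ccccc2F)o1`: five members, two of them nitrogen and one oxygen.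

Open points for later me. How far apart are C8 and O7 at the transition state? How much of the new bond exists there? Does C8-N6 still look triple, and is C3-O7 still close to a double bond? Does charge pile up on either end of the new bond? How high is the climb, and where does the step end?

Charges are IAO charges and bond orders are Wiberg bond orders in the IAO basis, at B3LYP-D3(BJ)/def2-SVP. Distance to begin with: the calculation finds a C8-O7 distance of 2.32 Å at the transition state, next to a C8-O7 distance of 1.36 Å at the product end of the path. How much bond is that? The saddle point carries a bond order of 0.21 for C8-O7 at the transition state, and C8-O7 stands at 15% of its change in bond order. The chain around it has a bond order of 1.20 for N1-C3, a bond order of 2.26 for C8-N6 and a bond order of 1.62 for C3-O7. On position along the path, the transition state is early. As for the course of the changes, along the path the bonds change in one stage.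

Now the charges, end by end. The carbon end has 0.10 e on C8 at the reactant end of the path, then 0.18 e on C8 at the transition state. The oxygen end has -0.47 e on O7 at the reactant end of the path, then -0.46 e on O7 at the transition state.

That leaves the energy. Energies are given in electronic energy at ωB97X-D/def2-SVP//B3LYP-D3(BJ)/def2-SVP in the gas phase, unless something else is named, and a barrier is counted from the minimum at the reactant end of the path. The climb to the saddle point comes out as a 6.7 kcal/mol barrier in electronic energy above the minimum at the reactant end of the path at ωB97X-D/def2-SVP//B3LYP-D3(BJ)/def2-SVP in the gas phase. The step as a whole comes with a -38.6 kcal/mol reaction energy in electronic energy between the minima at the two ends of the path at ωB97X-D/def2-SVP//B3LYP-D3(BJ)/def2-SVP in the gas phase.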